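Here is the step on the board: `COC(=O)C[C:5]#[N+:9][S-:3].c1csc([C:6]#[CH:2])c1>>COC(=O)C[c:5]1[n:9][s:3][cH:2][c:6]1-c1cccs1`. Which bonds have to be made, and which broken? Two new bonds have to be made: C5-C6 forms, and S3-C2 forms. Nothing is broken outright, you will notice: every pair of atoms bonded on the left stays bonded on the right. Two bonds lose order: C5-N9, a triple bond as drawn on the left, and C6-C2, the triple bond of the alkyne. On the right, both stand as bonds of a ring. Give the step its name now. The step drawn here, read from left to right, is a 1,3-dipolar cycloaddition of a nitrile sulfide to an alkyne.

Now take the partners one at a time. What is `COC(=O)C[C:5]#[N+:9][S-:3]`? It is the nitrile sulfide, a chain of three atoms, C5, N9 and S3, with a formal plus charge on N9 and a formal minus charge on S3. What sits on C5? A methylene group, and that methylene group carries a methyl ester, so the ester carbonyl carbon stands one carbon away from C5. N9 carries no further group, and S3 is the end of the chain.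

And `[CH:2]#[C:6]c1cccs1`? It is the alkyne, with a free end. C2 is that end carbon and carries a hydrogen. C6 carries a thiophene ring, attached through the ring carbon next to the ring sulfur, so the reacting triple bond has a hydrogen at one end and a ring at the other.

Which end meets which? As drawn, C5 meets C6, and S3 meets C2. You can check this on the product, `COC(=O)C[c:5]1[n:9][s:3][cH:2][c:6]1-c1cccs1`. It is an isothiazole, a five-membered ring with its nitrogen and sulfur side by side. Walk round it: C5, N9, S3, C2, C6, and back to C5. The methylene group with its ester stays on C5 and the thiophene ring stays on C6, so these two groups end up on neighbouring ring atoms. The hydrogen stays on C2, which is now bonded to S3. Both ends of the chain, C5 and S3, take up the two carbons of the alkyne in the same step. The path has been followed from the saddle point of this step down to both ends.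

Energies are electronic, at B3LYP-D3(BJ)/def2-SVP in the gas phase, counted from the complex of the two partners; how far a bond has come means the share made of its change in Wiberg bond order between the path's two ends. This step's barrier is 13.9 kcal/mol and its reaction energy -72.6 kcal/mol. The saddle point in numbers: C5-C6 2.36 Å (bond order 0.21) and S3-C2 2.58 Å (bond order 0.29). 21%: so far, on the mean, the two forming bonds have come at the saddle point; over 205 steps of the class, computed alike, the median is 18%, and the middle eight tenths run from 16% to 20%: this step lies at the upper edge of that span, within a point of its end. Up to a reaction energy of -75.4 kcal/mol, their median, these steps make up the more downhill half, with saddle points at a median of 17%; the other half at 19%: in this class the bonds have come less far at the saddle points of the more downhill steps; this step is of the less downhill half. Its class beside two others computed alike, in the order of their median reaction energies; each gives that median and the median of how far the bonds have come at the saddle points: this step's class, 205 steps: -75.4 kcal/mol, 18%; a Claisen-type [3,3]-sigmatropic rearrangement of an allyl vinyl or allyl aryl ether, sulfide or amine, 2,117 steps: -16.3 kcal/mol, 44%; a [2+2] cycloreversion of a beta-lactam to an alkene and an isocyanate, 34 steps: +13.8 kcal/mol, 66%. Within 2 points of the median of this step's class: there lie eight of ten or more of its steps, and so much a next step of the class has to allow for; less far the more downhill that next step is. B3LYP-D3(BJ)/def2-SVP puts this step's reaction energy too high: on the same geometries ωB97M-V/def2-TZVP gives -81.4 kcal/mol. At ωB97M-V/def2-TZVP the median reaction energy for this step's class would be about -83 kcal/mol in place of -75.4 kcal/mol.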